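In `O=[S:3]1(=O)[CH2:4][CH:7]=[CH:8][C@@H:6]1Cc1ccccc1>>O=[S:3]=O.c1ccc(C/[CH:6]=[CH:8]/[CH:7]=[CH2:4])cc1`, the bonds to break are C4-S3 and C6-S3, and the bonds that change their order are C4-C7, C8-C6 and C7-C8.

As drawn, from left to right, this step is a cheletropic loss of sulfur dioxide from a 3-sulfolene to a diene.

What is the reactant? The molecule `O=[S:3]1(=O)[CH2:4][CH:7]=[CH:8][C@@H:6]1Cc1ccccc1` has a five-membered ring of S3, C4, C7, C8 and C6. S3 is the sulfur of a sulfonyl group: two oxygens stand on it outside the ring, each doubly bonded, and its two remaining bonds go to C4 and C6.

What sits on the two carbons bonded to sulfur? C4 is a methylene carbon, with two hydrogens and no further substituent. C6 bears one hydrogen and a benzyl group, which is a methylene linked to a phenyl ring. C6 is also the one stereocentre drawn in the molecule.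

What joins these two carbons on the far side of the ring? C7 and C8 each bear one hydrogen and share the ring's one carbon-carbon double bond. C4 is singly bonded to C7, and C6 is singly bonded to C8.

What happens at sulfur? C4-S3 breaks and C6-S3 breaks in the same step. S3 stays bonded to its two oxygens and ends as sulfur dioxide, `O=S=O`.

What happens along the four carbons? C4-C7 rises to a double bond, C8-C6 rises to a double bond, and C7-C8 drops to a single bond.

What is new in the organic product? The ring is gone, and the diene `[CH2:4]=[CH:7]/[CH:8]=[CH:6]/Cc1ccccc1` is an open chain. C4 is now a terminal methylene. C6 keeps its hydrogen and its benzyl group, is no longer a stereocentre, and has the benzyl group trans to C7 across its double bond as drawn.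

In this class one molecule passes through the saddle point; level, geometries and harmonic frequencies: B3LYP-D3(BJ)/def2-SVP, gas phase; both barriers count from the reactant at its lowest located minimum.

Added here is the change in zero-point energy, the energy that a molecule's vibrations keep even at absolute zero.

In electronic energy 19.4 kcal/mol, with zero-point energy 17.3 kcal/mol: this reaction's correction comes to -2.1 kcal/mol.

Over 488 counted reactions of the class: a median of -2.0 kcal/mol, -2.2 kcal/mol to -1.7 kcal/mol for four in five.

What to try on a further reaction of the class: take off 2.0 kcal/mol, allow a margin of 0.3 kcal/mol; at least four cases in five stayed inside that.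

19.4 kcal/mol less 2.0 kcal/mol leaves 17.4 kcal/mol; computed: 17.3 kcal/mol; the gap, 0.1 kcal/mol, lies inside the margin.

How often such an estimate holds was counted on some computed cases of the class; for further cases it may hold less often.

With the geometries unchanged, a better level, ωB97M-V/def2-TZVP, gives this step an electronic barrier of 31.7 kcal/mol.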